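How high is the barrier of this step, and what does its transition state look like?

Start with what the forecaster could see, and what not. It saw the drawn structures, the bonds that change, the level and the medium; it saw no number of the calculation. So let us look at what it had in front of it.

Here is the step as drawn: `CC[C:9](=[CH2:2])[CH2:6][S@+:4](C)[CH-:3]C(=O)OC>>CC[C:9]([CH2:2][C@@H:3](C(=O)OC)[S:4]C)=[CH2:6]`.

As drawn, from left to right, this step is a [2,3]-sigmatropic rearrangement of an allylic sulfonium or ammonium ylide.

Read the left side with me. C3 carries the formal negative charge and the ester group, and it is bonded to S4, which carries the formal positive charge and a methyl group. S4 is bonded to C6 as well, C6 to C9, and C9 bears the ethyl group and a double bond to the methylene end C2. Now read the right side. C2-C3 is a new bond, C6-S4 is lost, C2-C9 drops to a single bond and C9-C6 rises to a double bond, while S4 stays on C3 with its methyl group.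

The forecaster reasoned that a reactant with separated charges would be high in energy in the gas phase. It expected the neutral product to lie far below that reactant. It reasoned that a step releasing so much energy should have an early transition state, with a geometry still close to the reactant. It expected the ester group on C3 to temper the carbanion and to raise the barrier somewhat. At such a transition state C2-C3 should still be long, and C6-S4 should be only moderately stretched. Out of these points the forecaster reasoned toward a figure for the barrier and a figure for each of the two distances.

Now to the calculation, and first to the energies: here the level is ωB97M-V/def2-TZVP//B3LYP-D3(BJ)/def2-SVP in the gas phase, energies are told in free energy (low modes after Grimme, 1 M) and a barrier is measured from the minimum at the reactant end of the path, save where something else is named. Begin with the two ends of the path, where the step has a reaction energy that comes to -32.0 kcal/mol between the minima at the two ends of the path, in free energy (low modes after Grimme, 1 M) at ωB97M-V/def2-TZVP//B3LYP-D3(BJ)/def2-SVP in the gas phase.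

Next, the height of the pass between them. On the geometries optimised at B3LYP-D3(BJ)/def2-SVP, the saddle point's and those of the minima on both sides, the barrier in free energy (low modes after Grimme, 1 M) above the minimum at the reactant end of the path in the gas phase comes to 7.7 kcal/mol at B3LYP-D3(BJ)/def2-SVP, 7.9 kcal/mol at B3LYP-D3(BJ)/6-31G(d), 13.4 kcal/mol at PBE0-D3(BJ)/def2-TZVP, 16.8 kcal/mol at ωB97X-D/def2-TZVP and 17.4 kcal/mol at ωB97M-V/def2-TZVP. The blind forecast of 12.0 kcal/mol for the barrier in free energy (low modes after Grimme, 1 M) above the minimum at the reactant end of the path at ωB97M-V/def2-TZVP//B3LYP-D3(BJ)/def2-SVP in the gas phase came out 5.4 kcal/mol too low.

Does the medium move the barrier? The barrier, counted from the reactant at its lowest located minimum, rises by 1.4 kcal/mol on the way from the gas phase into a conductor-like polarizable continuum model of acetonitrile, at B3LYP-D3(BJ)/def2-SVP, in electronic energy. Beside that, the barrier, counted from the reactant at its lowest located minimum, moves by 0.7 kcal/mol on the way from the gas phase into the SMD (solvation model based on density) continuum model of acetonitrile, at B3LYP-D3(BJ)/def2-SVP, in electronic energy: the two values count as about the same.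

Now the transition state itself. The path runs in one stage, and the saddle point has a single imaginary frequency of 231i cm-1. C2-C3 makes up 66% of the stretching of the two forming and breaking bonds in the imaginary mode; C6-S4 makes up 34% of the stretching of the two forming and breaking bonds in the imaginary mode.

Take the bond that breaks. The optimised structures have a C6-S4 distance of 1.90 Å at the reactant end of the path and a C6-S4 distance of 2.43 Å at the transition state. The forecast of 2.25 Å for C6-S4 came out 0.18 Å too short.

The bond that forms comes next, read from the other end of the path: the structures have a C2-C3 distance of 1.53 Å at the product end of the path and a C2-C3 distance of 2.61 Å at the transition state. The forecast of 2.45 Å for C2-C3 came out 0.16 Å too short.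

Distances are one measure, and electrons give another. For these, by bond order is meant the Wiberg bond order in the IAO basis, by charge the IAO charge, at B3LYP-D3(BJ)/def2-SVP. The two reacting bonds have a bond order of 0.22 for C2-C3 at the transition state and a bond order of 0.36 for C6-S4. Along the chain between them the computed structure has a bond order of 1.36 for C9-C6 and a bond order of 1.57 for C2-C9.

Look at the sulfur, where the calculation has a charge of 0.72 e on S4 at the reactant end of the path and a charge of 0.46 e on S4 at the transition state. On the carbon attached to it there is a charge of -0.61 e on C3 at the reactant end of the path and a charge of -0.46 e on C3 at the transition state.

That leaves the position of the saddle point on the path. C2-C3 stands at 21% of its change in bond order, and C6-S4 stands at 56% of its change in bond order. C6-S4 is further along than C2-C3 at the transition state. On average the two forming and breaking bonds stand at 38% of their change in bond order at the transition state. The blind forecast that the transition state would be early holds: this is an early transition state.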